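`FC(F)(F)C(F)(F)[C@@H]1C[C@@H:5]2[CH:7]=[N:3][C@H:2]1[N:6]=[N:8]2`

Let me read the drawing. C2 carries N3 and N6. Its remaining carbon neighbour is the ring carbon that bears the pentafluoroethyl group. C5 carries N8, C7 and a methylene carbon. That methylene carbon links C5 to the carbon with the pentafluoroethyl group. N6 and N8 share a double bond, and this azo unit bridges C2 and C5. C7 and N3 share a double bond as well. Leaving the bridge aside, I count a ring of six atoms.

I write the step down: `FC(F)(F)C(F)(F)[C@@H]1C[C@@H:5]2[CH:7]=[N:3][C@H:2]1[N:6]=[N:8]2>>FC(F)(F)C(F)(F)[C@@H]1C[CH:5]=[CH:7][N:3]=[CH:2]1.[N:8]#[N:6]`.

The step drawn here, read from left to right, is a retro-Diels-Alder loss of dinitrogen from the bridged adduct of an azine and an alkene or allene.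

I commit to the bookkeeping. Two bonds break, C5-N8 and N6-C2. N8-N6 rises to a triple bond. C5-C7 rises to a double bond, and so does C2-N3. N3-C7 drops to a single bond. The six-membered ring stays and dinitrogen leaves.

What would someone expect from these structures alone? The forecaster reasoned that the electrons would move in a closed loop. It expected one stage with no intermediate. The forecaster argued that the lone pair of N3 should assist C2 as N6-C2 stretches. It expected C5 to lack that help, so N6-C2 should change before C5-N8. The forecaster expected a central transition state. It pictured the bridgehead bonds partly broken and the nitrogen-nitrogen bond partway to a triple bond at that point. The forecaster guessed a figure for the barrier of a bridge weakened at one bond by the adjacent imine.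

Now I follow the path. What follows is electronic energy at B3LYP-D3(BJ)/def2-SVP in the gas phase, with each barrier counted from the minimum at the reactant end of the path, wherever nothing else is named. Bond orders are Wiberg bond orders in the IAO basis.

I watch C5-N8 and N6-C2. Once 25% of the stretch of the path in which the bonds change lies behind, the electronic energy at B3LYP-D3(BJ)/def2-SVP in the gas phase has come to 6.9 kcal/mol above the minimum at the reactant end of the path; C5-N8 measures 1.83 Å (bond order 0.59), N6-C2 measures 1.79 Å (0.61).

Where does the transition state lie? 26% of the stretch of the path in which the bonds change lies before the transition state. The blind forecast that the transition state would be central does not hold: the two breaking bonds have made 38% of their change in bond order at the transition state, on average: by that measure (under 40% early, over 60% late) it is early; where it lies on the way, in per cent of the stretch, is another measure.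

How do C5-N8 and N6-C2 stand to each other at the transition state? C5-N8 and N6-C2 are about equally far along at the transition state. On the sequence, the blind forecast that N6-C2 would change before C5-N8 along the path stays open: the calculation does not settle it.

How high is the climb? The calculation finds a 10.3 kcal/mol barrier at ωB97M-V/def2-TZVP//B3LYP-D3(BJ)/def2-SVP in the gas phase, in electronic energy, above the minimum at the reactant end of the path. Beside it stands a 7.0 kcal/mol barrier at B3LYP-D3(BJ)/def2-SVP in the gas phase, in electronic energy, above the minimum at the reactant end of the path. The blind forecast of 28.0 kcal/mol for the barrier in electronic energy above the minimum at the reactant end of the path at B3LYP-D3(BJ)/def2-SVP in the gas phase came out 21.0 kcal/mol too high.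

Back to C5-N8 and N6-C2. Once 96% of the stretch of the path in which the bonds change lies behind, the electronic energy at B3LYP-D3(BJ)/def2-SVP in the gas phase has come to 21.5 kcal/mol below the minimum at the reactant end of the path; C5-N8 measures 2.54 Å (bond order 0.05), N6-C2 measures 2.44 Å (0.06). The point at 96% of that stretch is not the path's end: its energy stands 12.6 kcal/mol above the minimum at the product end of the path. For the step I note a -34.1 kcal/mol reaction energy at B3LYP-D3(BJ)/def2-SVP in the gas phase, in electronic energy, between the minima at the two ends of the path. The blind forecast that the path would run in one stage holds: the path runs in one stage.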